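`C[S@+:3]([CH2-:1])[CH2:7][CH:2](c1ccco1)c1ccco1`

The ring of reacting atoms at the saddle point has five members, C1, S3, C7, C2 and H2, in the reaction drawn as `C[S@+:3]([CH2-:1])[CH2:7][CH:2](c1ccco1)c1ccco1>>C[S:3][CH3:1].c1coc([C:2](c2ccco2)=[CH2:7])c1`. The step drawn here, read from left to right, is an alpha',beta elimination of a free sulfonium ylide over five centres, the ylide carbon taking the beta hydrogen, giving an alkene and a sulfide. The reactant, `[CH2-:1][S@@+:3](C)[CH2:7][CH:2](c1ccco1)c1ccco1`, is built around the sulfur S3, which bears a formal positive charge and three carbon groups, each joined to it by a single bond: a methyl group, the methylene carbon C1 with its formal negative charge, and the methylene carbon C7. The two formal charges balance, and the molecule is neutral overall. S3 is drawn with a defined configuration. C7 is bonded to C2, a carbon that bears the hydrogen H2 and two furan rings. Each furan ring is joined to C2 through the ring carbon next to its oxygen. Counted from S3, C7 is the alpha carbon, C2 the beta carbon and H2 the beta hydrogen; C1 is the alpha' carbon. The C2-H2 bond breaks and the H2-C1 bond forms. The C7-S3 bond breaks. C2-C7 rises to a double bond. Two molecules stand on the right of the drawing. One is `C[S:3][CH3:1]`, a sulfide in which S3 bears two methyl groups, the new one made up of C1 with the former H2 on it. The other is `[CH2:7]=[C:2](c1ccco1)c1ccco1`, an alkene whose new double bond joins C2, now bearing the two furan rings alone, to C7, now a terminal methylene carbon. Neither product carries a formal charge. The two barriers told here count from the reactant at its lowest located minimum; in this class one molecule passes through the saddle point; all at B3LYP-D3(BJ)/def2-SVP, geometries and harmonic frequencies too, as an ideal gas at 298.15 K and 1 atm. A free energy of activation holds more than the electronic barrier: the changes in zero-point energy and thermal enthalpy, and the entropy change times minus the temperature. The electronic barrier of this step, 4.0 kcal/mol, becomes 2.6 kcal/mol in free energy: the correction amounts to -1.4 kcal/mol. -1.9 kcal/mol is the median correction over 62 of the class's steps, and -2.4 kcal/mol to -1.3 kcal/mol holds four in five of them; the step told here lies inside that range. A margin of 0.6 kcal/mol around the electronic barrier less 1.9 kcal/mol took in at least four in five of these steps: keep it for a further step. Checked on this step itself: 2.1 kcal/mol from the rule, 2.6 kcal/mol from the calculation, a distance of 0.5 kcal/mol, inside the margin.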